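In the step `COC(=O)O[C:8]1=[CH:6][C@@H:4](c2ccccc2)[S:5](=O)(=O)[CH2:7]1>>COC(=O)O[C:8](/[CH:6]=[CH:4]\c1ccccc1)=[CH2:7].O=[S:5]=O`, a phenyl group sits on C4 and a methyl carbonate group, bound through its single-bonded oxygen, sits on C8. As drawn, from left to right, this step is a cheletropic loss of sulfur dioxide from a 3-sulfolene to a diene. The reactant `COC(=O)O[C:8]1=[CH:6][C@@H:4](c2ccccc2)[S:5](=O)(=O)[CH2:7]1` is a five-membered ring of four carbons and one sulfur, read round as C8, C6, C4, S5, C7. Its one carbon-carbon double bond joins C6 and C8. C6 carries one hydrogen, and C7 is a methylene carbon between S5 and C8. S5 bears two doubly bonded oxygens. On the product side stand two separate molecules. One is the open-chain diene `[CH2:7]=[C:8](/[CH:6]=[CH:4]\c1ccccc1)OC(=O)OC`, whose four-carbon chain runs C7, C8, C6, C4, with a methylene end at C7. Its C4-C6 double bond is drawn Z, with the phenyl group and C8 on the same side. The other molecule is sulfur dioxide, `O=[S:5]=O`, which holds S5 and its two oxygens. The C4-S5 bond breaks and the C7-S5 bond breaks, and the ring is gone. No new bond joins atoms that stood apart in the reactant. The C4-C6 bond rises to a double bond, the C8-C7 bond rises to a double bond, and the C6-C8 bond drops to a single bond. C4, a stereocentre in the reactant with one hydrogen, is an alkene carbon in the diene. The geometries come from B3LYP-D3(BJ)/def2-SVP and stay the same at both levels; by reaction energy is meant the difference between the separate, relaxed molecules of the two sides; the comparison is of electronic energies in the gas phase. This step's reaction energy is 7.5 kcal/mol at B3LYP-D3(BJ)/def2-SVP and 16.8 kcal/mol at ωB97M-V/def2-TZVP: the reaction energy shifts by +9.3 kcal/mol. For this class (493 counted steps), the shift has its median at +8.8 kcal/mol; +7.6 kcal/mol to +10.1 kcal/mol holds eight of ten; this step, one of those counted, lies inside that span. For a further step of this class, the class's rule gives that step's reaction energy at ωB97M-V/def2-TZVP as the one at B3LYP-D3(BJ)/def2-SVP plus 8.8 kcal/mol, usually to within 1.3 kcal/mol, as far as that span reaches from the median; such a margin covers the move from one level to the other and says nothing of the error left at the second. Worked on this step, 7.5 kcal/mol plus 8.8 kcal/mol makes 16.3 kcal/mol; the value computed at ωB97M-V/def2-TZVP is 16.8 kcal/mol; the two values lie 0.5 kcal/mol apart, inside the margin.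

How often such an estimate holds was counted on some computed cases of the class; for further cases it may hold less often.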